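`C[C:4]1=[CH:3][CH2:7][S:8](=O)(=O)[CH2:5][CH:10]=[C:6]1c1cc(F)cc(F)c1>>C/[C:4]([CH:3]=[CH2:7])=[C:6](\c1cc(F)cc(F)c1)[CH:10]=[CH2:5].O=[S:8]=O`

`C[C:4]1=[CH:3][CH2:7][S:8](=O)(=O)[CH2:5][CH:10]=[C:6]1C#N>>C/[C:4]([CH:3]=[CH2:7])=[C:6](\C#N)[CH:10]=[CH2:5].O=[S:8]=O`

One class holds both reactions shown: taken from left to right as drawn, either one is a cheletropic loss of sulfur dioxide from a 2,7-dihydrothiepine 1,1-dioxide to a hexa-1,3,5-triene whose middle double bond is cis along the chain.

Single change between the two: the group on C6, a 3,5-difluorophenyl ring in the 3,5-difluorophenyl member, a cyano group in the cyano member. The rest of the drawing goes for both. Left-hand side: one molecule, a seven-membered ring running C4, C3, C7, S8, C5, C10, C6 and back to C4, with two oxygens on S8, double bonds C3-C4 and C6-C10, and a methyl group on C4. Right-hand side: two molecules, sulfur dioxide, which is S8 with its two oxygens, and an open chain of six carbons in the sequence C7, C3, C4, C6, C10, C5, with C7 and C5 as its two methylene ends. Bonds gone: C7-S8 and C5-S8 break, the two that held sulfur in the ring. No new bond joins atoms that were unbonded on the left. C7-C3, C4-C6 and C10-C5 each rise to a double bond; C3-C4 and C6-C10 each drop to a single bond. The group sits on C6 on both sides, and C6 is itself an atom whose bonds change: on the left it carries the ring double bond C6-C10, on the right the middle double bond of the chain, C4-C6. On the left, C10 and C5 lie between C6 and S8.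

Gas phase and electronic energy are common to the four reaction energies; which member has the lower, that is the more negative, reaction energy is said only for differences above 1.0 kcal/mol; the structures of reactants and products were optimised once, at B3LYP-D3(BJ)/def2-SVP, and both levels use them; a reaction energy is, for both members, the difference between the separate, relaxed molecules of the two sides, left-hand side subtracted from right-hand side.

At B3LYP-D3(BJ)/def2-SVP, 16.1 kcal/mol is computed as the reaction energy of the 3,5-difluorophenyl member, 10.4 kcal/mol as that of the cyano member: a difference of 5.7 kcal/mol, and the cyano member lies lower.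

At B3LYP-D3(BJ)/def2-TZVP the reaction energy of the 3,5-difluorophenyl member is 19.4 kcal/mol and that of the cyano member 14.1 kcal/mol, so that the cyano member lies 5.3 kcal/mol lower.

On paper, the cyano member's reaction forwards and the 3,5-difluorophenyl member's backwards add up to an exchange, whose energy is the cyano member's reaction energy less the 3,5-difluorophenyl member's.

Between B3LYP-D3(BJ)/def2-SVP and B3LYP-D3(BJ)/def2-TZVP the shifts in reaction energy are +3.3 kcal/mol for the 3,5-difluorophenyl member, +3.7 kcal/mol for the cyano member; with its sign, the difference is -5.7 kcal/mol before and -5.3 kcal/mol after the change, 0.4 kcal/mol apart.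

The count for this class covers 128 pairs built from 92 reactions: the median sizes are 3.4 kcal/mol for the shift of a reaction energy and 0.4 kcal/mol for the change of a difference; in eight pairs out of ten the change stays at 0.8 kcal/mol or less; 82 pairs can be ranked at B3LYP-D3(BJ)/def2-SVP, and at B3LYP-D3(BJ)/def2-TZVP the ranking is unchanged in 71, reversed in none and lost, as too close, in 11; this pair is part of that count.

For one more pair from the class, take the difference at B3LYP-D3(BJ)/def2-TZVP to be its value at B3LYP-D3(BJ)/def2-SVP: within 0.8 kcal/mol of that value eight times out of ten; the lower member stays the lower in 71 of 82 pairs that can be ranked; for a single reaction energy the median shift is 3.4 kcal/mol, two times the difference's 0.4 kcal/mol or more; whether either level is right in itself, these counts do not say.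

This pair: a change of 0.4 kcal/mol in the difference, within the 0.8 kcal/mol that covers eight pairs in ten; at B3LYP-D3(BJ)/def2-SVP as at B3LYP-D3(BJ)/def2-TZVP, the lower reaction energy belongs to the cyano member.

How often such an estimate holds was counted on some computed cases of the class; for further cases it may hold less often.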